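Which bonds change, and between which atoms, in `COC[C:10]#[N+:5][N-:7][C:4](C)=[C:9](C)[CH3:1]>>COC/[CH:10]=[N:5]/[N:7]=[C:4](/C)[C:9](C)=[CH2:1]`? H1-C10 has to be made and H1-C1 has to be broken. As drawn, from left to right, this step is a [1,6] shift of hydrogen from a methyl group, cis to the dipole on the far carbon of the vinyl group, to the nitrile carbon of an N-vinyl nitrile imine, giving an azine. This shift is one of two rival steps of this nitrile imine, and this calculation does not show it to beat the other, ring closure to a 4H-pyrazole. In the reactant, C10 is triply bonded to N5, and N5 is bonded to N7, with a formal plus charge on N5 and a formal minus charge on N7. C10 bears a methoxymethyl group. N7 is bonded to C4, which carries a methyl group and is double-bonded to C9. C9 carries two methyl groups, and C1 is the carbon of one of them, with H1 among its three hydrogens. The chain C1, C9, C4, N7, N5, C10 counts six atoms, and H1 passes from one end of it to the other. C1-C9 rises to a double bond, which leaves C1 as a methylene end. C9-C4 drops to a single bond. C4-N7 rises to a double bond. N5-C10, triple in the reactant, is double in the product. The product has no formal charges, and its C10 bears the former H1 and the methoxymethyl group. A solvent model enters by single points alone, on the geometries optimised in the gas phase; barriers are heights above the reactant at its lowest located minimum; every barrier here is an electronic energy at B3LYP-D3(BJ)/def2-SVP. For this step a barrier of 24.6 kcal/mol in the gas phase stands beside one of 24.1 kcal/mol in a conductor-like polarizable continuum model of toluene, a shift of -0.5 kcal/mol with the change of medium. With 99 steps of this class counted, the shifts centre on a median of -0.3 kcal/mol, with eight of ten inside -0.5 kcal/mol to -0.1 kcal/mol; this step, itself counted, lies at the lower edge of that span. For a further step that belongs to this class, the barrier in the gas phase less 0.3 kcal/mol serves as the estimate of the one in the conductor-like model of toluene; the margin on that is 0.2 kcal/mol, the span's greatest distance from the median; the margin is on the shift alone, not on how true the continuum model is; with 0.2 kcal/mol of margin on 0.3 kcal/mol, eight cases of ten share the sign of the shift, while its size runs from -0.5 kcal/mol to -0.1 kcal/mol: which way is settled, how far is not. With this step's own numbers the rule reads 24.6 kcal/mol less 0.3 kcal/mol, or 24.3 kcal/mol, and the calculation in the conductor-like model of toluene has 24.1 kcal/mol; the gap, 0.2 kcal/mol, lies inside the margin; the barrier in the gas phase, left as it is, lies 0.5 kcal/mol from the value computed in the conductor-like model of toluene.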